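In the step `O=[N+]([O-])c1cc2[c:6]([C:10](=[O:4])[O-:2])[n:1][o:5][c:3]2cc1F>>[O:4]=[C:10]=[O:2].O=[N+]([O-])c1cc([C:6]#[N:1])[c:3]([O-:5])cc1F`, and in its counterpart `CC(C)c1cc2[c:6]([C:10](=[O:4])[O-:2])[n:1][o:5][c:3]2cc1F>>CC(C)c1cc([C:6]#[N:1])[c:3]([O-:5])cc1F.[C:10](=[O:4])=[O:2]`, what does a nitro group in place of an isopropyl group do to the barrier and to the transition state?

Two bonds have to break, and none is drawn as forming: C10-C6, which lets C10 leave with O2 and O4 as carbon dioxide while C10-O2 rises to a double bond, and N1-O5, which opens the five-membered ring. The atoms left behind end as a cyano group, with C6 triply bonded to N1, and as an oxygen anion, with O5 on C3.

The two reactants differ in one group. It stands on the six-membered ring, on the carbon across from C3, beside the carbon that bears fluorine. That carbon neither gains nor loses a bond in the drawing, and it is bonded to none of the reacting atoms: the change sits further off. Three questions are open. Does a group in that position alter the barrier, and in which direction? Which of the two breaking bonds differs between the members at the transition state? Does the step end at the same energy in both?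

Start with the barrier. For all energies here, the level is ωB97M-V/def2-TZVP//B3LYP-D3(BJ)/ma-def2-SVP (with p functions on hydrogen) in a conductor-like polarizable continuum model of acetonitrile, the energies are given in electronic energy and a barrier is counted from the reactant at its lowest located minimum, unless something else is named; the geometries were optimised in that medium too. In the calculation, from the isopropyl member to the nitro member the barrier in electronic energy above the reactant at its lowest located minimum at ωB97M-V/def2-TZVP//B3LYP-D3(BJ)/ma-def2-SVP (with p functions on hydrogen) in a conductor-like polarizable continuum model of acetonitrile goes down by 4.8 kcal/mol, from 27.8 kcal/mol to 23.0 kcal/mol.

Now the transition states. C3 carries O5, and O5 is bonded to N1. The bond to look at next is N1-O5. How long is it in each member? In the optimised saddle points, N1-O5 at the transition state of the isopropyl member, 2.12 Å, is longer than that bond at the transition state of the nitro member, 2.03 Å. C10-C6 is the other breaking bond, the one that releases carbon dioxide. For this bond, C10-C6 at the transition state of the isopropyl member, 1.80 Å, is longer than that bond at the transition state of the nitro member, 1.75 Å.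

Distances leave open how much of each bond has gone. To follow that, bond orders are Wiberg bond orders in the IAO basis, at B3LYP-D3(BJ)/ma-def2-SVP (with p functions on hydrogen). How far have the bonds come in each member? The mean share of their change in bond order that the two breaking bonds have made at the transition state of the isopropyl member, 56%, is larger than that at the transition state of the nitro member, 49%. Which of the two is in front inside each member? N1-O5 is further along than C10-C6 at the transition state of the isopropyl member, and at the transition state of the nitro member, N1-O5 is further along than C10-C6. How evenly do they change? The synchronicity at the transition state of the isopropyl member, 0.80, and that at the transition state of the nitro member, 0.77, are about the same. As for the place of the saddle point on the path, the transition state is central in both members.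

Both members give carbon dioxide and a cyano-bearing anion, and these anions again differ in the one group. Where does each step end? The computed energies of the two sides give this: the reaction energy in electronic energy between the separate, relaxed molecules of the two sides at ωB97M-V/def2-TZVP//B3LYP-D3(BJ)/ma-def2-SVP (with p functions on hydrogen) in a conductor-like polarizable continuum model of acetonitrile for the nitro member, -32.5 kcal/mol, is lower than that for the isopropyl member, -24.0 kcal/mol.

Does the N1-O5 distance at the transition state go along with the barrier in this pair?

In this pair the lower barrier in electronic energy above the reactant at its lowest located minimum at ωB97M-V/def2-TZVP//B3LYP-D3(BJ)/ma-def2-SVP (with p functions on hydrogen) in a conductor-like polarizable continuum model of acetonitrile goes with the shorter N1-O5 distance at the transition state.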